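`c1coc([C@H:8]2[C@H:11]3[CH:6]=[CH:1][C@H:4]([CH:7]=[CH:10]3)[CH2:5]2)n1`

Look at C8 in this series, the one position that varies. Four groups are tried on it: oxazol-2-yl, 3-furyl, 2-furyl and cyclobutyl. You can draw the oxazol-2-yl member as `c1coc([C@@H:8]2[CH2:5][C@H:4]3[CH:7]=[CH:10][C@@H:11]2[CH:6]=[CH:1]3)n1` and the cyclobutyl member as `[CH:1]1=[CH:6][C@H:11]2[CH:10]=[CH:7][C@@H:4]1[CH2:5][C@@H:8]2C1CCC1`; away from the group on C8, all four reactants have the same skeleton.

What is that skeleton? C11 and C4 are two bridgeheads, and three bridges of two atoms each join them: C6 and C1, C7 and C10, C8 and C5. The first two bridges each hold a carbon-carbon double bond. The third is saturated, and it carries the group.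

What happens to it? Here is the step for the oxazol-2-yl member: `c1coc([C@H:8]2[C@H:11]3[CH:6]=[CH:1][C@H:4]([CH:7]=[CH:10]3)[CH2:5]2)n1>>[cH:1]1[cH:6][cH:11][cH:10][cH:7][cH:4]1.c1coc([CH:8]=[CH2:5])n1`. Two bonds break, C11-C8 and C4-C5, and as drawn no new bond forms. C5-C8 rises to a double bond. The six atoms C1, C6, C11, C10, C7 and C4 leave as the ring of benzene, and the group stays on C8 of the new alkene.

Where does the group sit relative to all this? C8 is one end of the breaking bond C11-C8, and it is the neighbour of C5 in the breaking bond C4-C5.

Now sort the groups as drawn. Three are five-membered rings with an oxygen in the ring, and the cyclobutyl group is a four-membered ring of carbon alone. The oxazol-2-yl and 2-furyl groups are bound to C8 through a ring carbon that carries the ring oxygen. In the oxazol-2-yl group, that carbon also carries a ring nitrogen. The 3-furyl group is bound through a ring carbon with one atom between it and the oxygen.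

So what is open? How high is each barrier, how far have the breaking bonds come at the transition state, and which quantity goes along with the barrier?

Energies come next. Unless something else is named, an energy here is an electronic energy at ωB97M-V/def2-TZVP on geometries from B3LYP-D3(BJ)/def2-SVP in the gas phase, and a barrier is counted from the reactant at its lowest located minimum.

Start with the oxazol-2-yl group: the calculation finds a barrier for the oxazol-2-yl member of 31.7 kcal/mol in electronic energy above the reactant at its lowest located minimum at ωB97M-V/def2-TZVP//B3LYP-D3(BJ)/def2-SVP in the gas phase. Now set the two furyl groups side by side: the barrier in electronic energy above the reactant at its lowest located minimum at ωB97M-V/def2-TZVP//B3LYP-D3(BJ)/def2-SVP in the gas phase for the 3-furyl member, 33.0 kcal/mol, and that for the 2-furyl member, 32.4 kcal/mol, are about the same. And the cyclobutyl group? The highest barrier in electronic energy above the reactant at its lowest located minimum at ωB97M-V/def2-TZVP//B3LYP-D3(BJ)/def2-SVP in the gas phase in the series is 34.7 kcal/mol, for the cyclobutyl member. The spread across the four comes to a range of 3.0 kcal/mol between the lowest and the highest value of the barrier in electronic energy above the reactant at its lowest located minimum at ωB97M-V/def2-TZVP//B3LYP-D3(BJ)/def2-SVP in the gas phase in the series.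

What about the energy of the whole step? In rising order of the reaction energy in electronic energy between the separate, relaxed molecules of the two sides at ωB97M-V/def2-TZVP//B3LYP-D3(BJ)/def2-SVP in the gas phase: the 2-furyl member, -3.7 kcal/mol, and the 3-furyl member, -3.5 kcal/mol, about the same; the oxazol-2-yl member, -2.1 kcal/mol; the cyclobutyl member, -0.9 kcal/mol.

Now you need a measure for how far the breaking bonds have come. The bond orders are of Wiberg's kind, in the IAO basis, at B3LYP-D3(BJ)/def2-SVP. Where does the transition state stand between reactant and products? The transition state is central in all four members.

Which breaking bond has come further? Take the two groups bound through the carbon that carries oxygen. On average the two breaking bonds stand at 50% of their change in bond order at the transition state of the oxazol-2-yl member, and C11-C8 is further along than C4-C5 at the transition state of the oxazol-2-yl member. On average the two breaking bonds stand at 50% of their change in bond order at the transition state of the 2-furyl member, and at the transition state of the 2-furyl member, C4-C5 is less advanced than C11-C8.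

Now the C11-C8 distances at the transition state. In rising order of the length of C11-C8 at the transition state: the cyclobutyl member, 2.15 Å; the 3-furyl member, 2.22 Å; the oxazol-2-yl member, 2.27 Å; the 2-furyl member, 2.31 Å. Does the C11-C8 distance go along with the barrier?

Among the four members, in every pair that differs in both, the lower barrier in electronic energy above the reactant at its lowest located minimum at ωB97M-V/def2-TZVP//B3LYP-D3(BJ)/def2-SVP in the gas phase goes with the longer C11-C8 distance at the transition state.

Turn to the second breaking bond, C4-C5. In rising order of the length of C4-C5 at the transition state: the 2-furyl member, 1.91 Å, and the oxazol-2-yl member, 1.93 Å, about the same; the 3-furyl member, 1.97 Å; the cyclobutyl member, 2.05 Å. And does the C4-C5 distance go along with the barrier?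

Among the four members, in every pair that differs in both, the lower barrier in electronic energy above the reactant at its lowest located minimum at ωB97M-V/def2-TZVP//B3LYP-D3(BJ)/def2-SVP in the gas phase goes with the shorter C4-C5 distance at the transition state.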